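In `C[CH:4]=[N+:6]=[N-:9].CC(=O)[C:5]1=[CH:1]C(=O)C=CC1=O>>CC(=O)[C@:5]12C(=O)C=CC(=O)[C@H:1]1[N:9]=[N:6][C@@H:4]2C` the reacting atoms can be read off the drawing. Partner A is `C[CH:4]=[N+:6]=[N-:9]`, which bears C4, N6 and N9, and partner B is `CC(=O)[C:5]1=[CH:1]C(=O)C=CC1=O`, which bears C1 and C5. C4 carries a methyl group and a hydrogen and is joined through N6 to the terminal N9. C5 is a ring carbon that carries the acetyl group and stands next to a ring carbonyl group. C1 carries a hydrogen and stands next to the other ring carbonyl group. The second carbon-carbon double bond of the six-membered ring takes no part. Two bonds are new in the product `CC(=O)[C@:5]12C(=O)C=CC(=O)[C@H:1]1[N:9]=[N:6][C@@H:4]2C`, namely C4-C5, which forms, and N9-C1, which forms. C5-C1 drops to a single bond and C4-N6 drops to a single bond. The five reacting atoms close a new ring that shares C5 and C1 with the old one.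

From the structures one would expect the carbon end of the diazo unit to act as its nucleophilic end. The forecaster reasoned that the double bond between three carbonyl groups should be strongly short of electrons. It reasoned that the carbon-carbon bond would therefore run ahead of the carbon-nitrogen bond, and that the acetyl group on the substituted carbon might delay it without reversing the order. The barrier was expected to be low, since the filled orbital of the one partner and the empty orbital of the other should lie close in energy.

The optimised saddle point, a ring of five atoms with a neighbouring carbonyl group s-cis to the reacting carbon-carbon double bond, shows 2.23 Å for C4-C5 and 2.11 Å for N9-C1 at the transition state. For the carbon-carbon contact, the forecast of 2.22 Å for C4-C5 came out 0.01 Å too short, which counts as a hit. The forecast of 2.50 Å for N9-C1 came out 0.39 Å too long. How far each bond has come needs a definition: the bond orders are of Wiberg's kind, in the IAO basis and the charges are IAO charges, at B3LYP-D3(BJ)/def2-SVP. By that count the bond order of C4-C5 at the transition state, 0.35, and that of N9-C1, 0.38, are about the same. Along the path N9-C1 and C4-C5 change together, and the path has a single stage. On the question of order, the blind forecast that C4-C5 would be further along than N9-C1 at the transition state does not hold: N9-C1 and C4-C5 are about equally far along at the transition state. Which partner gives electrons is settled by the charge flow: partner A has given up 0.26 e of charge at the transition state. The orbital energies point the same way, because the gap from the HOMO of partner B to the LUMO of partner A at B3LYP-D3(BJ)/def2-SVP, 6.2 eV, is larger than the gap from the HOMO of partner A to the LUMO of partner B at B3LYP-D3(BJ)/def2-SVP, 1.7 eV.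

Now the energies, with their convention: the level is ωB97M-V/def2-TZVP//B3LYP-D3(BJ)/def2-SVP in the gas phase and the energies are given in electronic energy, unless something else is named; a barrier is counted from the complex of the two partners. The calculation finds a barrier of 10.1 kcal/mol in electronic energy above the complex of the two partners at ωB97M-V/def2-TZVP//B3LYP-D3(BJ)/def2-SVP in the gas phase. The step ends with a -27.9 kcal/mol reaction energy in electronic energy between the minima at the two ends of the path at ωB97M-V/def2-TZVP//B3LYP-D3(BJ)/def2-SVP in the gas phase. As to the height of the climb, the blind forecast of 9.0 kcal/mol for the barrier in electronic energy above the complex of the two partners at ωB97M-V/def2-TZVP//B3LYP-D3(BJ)/def2-SVP in the gas phase came out 1.1 kcal/mol too low, which counts as a hit.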